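Nitro member: `C[C:6]1=[N+:3]([O-:9])CCC1.C[C:7]([N+](=O)[O-])=[CH2:5]>>C[C@:6]12CCC[N:3]1[O:9][CH2:5][C@:7]2(C)[N+](=O)[O-]`. Formyl member: `C[C:6]1=[N+:3]([O-:9])CCC1.C[C:7](C=O)=[CH2:5]>>C[C@:6]12CCC[N:3]1[O:9][CH2:5][C@:7]2(C)C=O`.

As drawn, from left to right, either reaction is a 1,3-dipolar cycloaddition of a nitrone to an alkene.

Same in both: the nitrone, a five-membered ring made of N3, C6 and three methylene carbons. C6 carries a methyl group and is double-bonded to N3. N3 carries O9, with a formal plus on N3 and a formal minus on O9. Also the same: the alkene's methylene end C5, double-bonded to C7, and a methyl group on C7.

Two bonds form in each reaction: C6-C7 and O9-C5. Nothing breaks outright. C6-N3 drops to a single bond, and C7-C5 drops to a single bond.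

The one change is the second group on C7: a nitro group in the nitro member, a formyl group in the formyl member. It sits directly on C7, an atom that gains a bond, and C5 is its next-door atom along the alkene.

Each product is a bicycle. The nitrone's ring stays, and a new five-membered ring of N3, O9, C5, C7 and C6 shares the C6-N3 bond with it. N3 and O9 carry no formal charge there. C6 and C7 are neighbouring stereocentres, neither with a hydrogen: C6 has its methyl group, C7 its methyl group and the varied group.

Both members' barriers are counted from the separated molecules; all barriers here are electronic energies from one level, B3LYP-D3(BJ)/def2-SVP; at 1.0 kcal/mol or less a gap counts as too close to call; one set of geometries, from the gas phase, serves both media. The members are compared by their exo transition states, and the endo ones are left out.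

The nitro member comes to a barrier of 3.1 kcal/mol in the gas phase, the formyl member to one of 7.7 kcal/mol; the gap is 4.6 kcal/mol, and the lower barrier is the nitro member's.

In a conductor-like polarizable continuum model of toluene, the nitro member has a barrier of 3.6 kcal/mol and the formyl member one of 8.9 kcal/mol: the nitro member has the lower barrier, by 5.3 kcal/mol.

Between the gas phase and the conductor-like model of toluene the two barriers move by +0.5 kcal/mol (the nitro member) and +1.2 kcal/mol (the formyl member); taken as the formyl member's barrier less the nitro member's, the gap is +4.6 kcal/mol in the gas phase and +5.3 kcal/mol in the conductor-like model of toluene, a move of 0.7 kcal/mol.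

Among 211 counted pairs that 286 reactions of the class form, a single barrier moves by a median of 1.6 kcal/mol, the gap of a pair by a median of 0.3 kcal/mol, signs left aside; eight of ten gaps stay within 0.5 kcal/mol; counted over the 136 pairs whose gap is called in the gas phase: the same order in the conductor-like model of toluene in 125, the other order in none, too close to call in 11; the count takes in this pair too.

Should a further pair of this class come up, the gap in the conductor-like model of toluene is estimated as the gap in the gas phase, plus or minus 0.5 kcal/mol in eight cases of ten; the barriers themselves move at least twice as far: 1.6 kcal/mol in the median against 0.3 kcal/mol; none of these numbers says how accurate the continuum model is.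

This pair's own move of the gap, 0.7 kcal/mol, lies beyond the 0.5 kcal/mol that covers eight cases of ten; and the order stands: the lower barrier is the nitro member's in the gas phase and in the conductor-like model of toluene.

How often such an estimate holds was counted on some computed cases of the class; for further cases it may hold less often.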